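`C[C:8](C)=[CH:9][CH2:6][O:7][S@@:2](=O)c1ccc([N+](=O)[O-])cc1`

Two methyl groups sit on C8, the methylene carbon C6 carries O7, and O7 is tied to S2, which also bears a second oxygen and a benzene ring with a nitro group opposite the sulfur: `C[C:8](C)=[CH:9][CH2:6][O:7][S@@:2](=O)c1ccc([N+](=O)[O-])cc1>>C[C:8](C)([CH:9]=[CH2:6])[S@:2](=O)(c1ccc([N+](=O)[O-])cc1)=[O:7]`. C9, with its one hydrogen, stands between C8 and C6, double-bonded to C8. On the right of the arrow, S2 sits directly on C8, next to the two methyl groups, C6 has become the end of a vinyl group, and O7 is the second doubly bonded oxygen on S2. Reading across, C8-S2 forms and C6-O7 breaks. C9-C6 rises to a double bond, C8-C9 drops to a single bond, and O7-S2 rises to a double bond. At the transition state the reacting atoms C8, C9, C6, O7 and S2 form a ring of five atoms.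

As drawn, from left to right, this step is a [2,3] rearrangement of an allyl sulfinate to an allyl sulfone.

Before planning around this step, I want to know two things. How high is the saddle point between these two ends? And how far does that figure move when the method or the surroundings change?

Unless something else is named, an energy here is an electronic energy at ωB97M-V/def2-TZVP on geometries from B3LYP-D3(BJ)/def2-SVP in the gas phase, and a barrier is counted from the reactant at its lowest located minimum. On that footing the calculation gives a barrier in electronic energy above the reactant at its lowest located minimum at ωB97M-V/def2-TZVP//B3LYP-D3(BJ)/def2-SVP in the gas phase that comes to 31.1 kcal/mol.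

What do other methods make of the same saddle point? Keeping the structures of the saddle point and of the minima on both sides as B3LYP-D3(BJ)/def2-SVP gave them, the barrier in electronic energy above the reactant at its lowest located minimum in the gas phase is 29.8 kcal/mol at B3LYP-D3(BJ)/def2-SVP, 32.6 kcal/mol at M06-2X/def2-TZVP, 25.7 kcal/mol at PBE0-D3(BJ)/def2-TZVP, 33.2 kcal/mol at ωB97X-D/6-311+G(d,p) and 31.1 kcal/mol at ωB97M-V/def2-TZVP. Now take the method that built the geometries as the starting point. Going from B3LYP-D3(BJ)/def2-SVP to M06-2X/def2-TZVP//B3LYP-D3(BJ)/def2-SVP, in electronic energy in the gas phase, raises the barrier, counted from the reactant at its lowest located minimum, by 2.8 kcal/mol. Going from B3LYP-D3(BJ)/def2-SVP to ωB97X-D/6-311+G(d,p)//B3LYP-D3(BJ)/def2-SVP, in electronic energy in the gas phase, raises the barrier, counted from the reactant at its lowest located minimum, by 3.4 kcal/mol. The third switch has the opposite sign: going from B3LYP-D3(BJ)/def2-SVP to PBE0-D3(BJ)/def2-TZVP//B3LYP-D3(BJ)/def2-SVP, in electronic energy in the gas phase, lowers the barrier, counted from the reactant at its lowest located minimum, by 4.1 kcal/mol.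

What happens once a solvent model surrounds the molecule? Going from the gas phase to a conductor-like polarizable continuum model of toluene at B3LYP-D3(BJ)/def2-SVP, in electronic energy, lowers the barrier, counted from the reactant at its lowest located minimum, by 2.1 kcal/mol. For acetonitrile there are two models to look at. Going from the gas phase to a conductor-like polarizable continuum model of acetonitrile at B3LYP-D3(BJ)/def2-SVP, in electronic energy, lowers the barrier, counted from the reactant at its lowest located minimum, by 4.0 kcal/mol. Going from the gas phase to the SMD (solvation model based on density) continuum model of acetonitrile at B3LYP-D3(BJ)/def2-SVP, in electronic energy, lowers the barrier, counted from the reactant at its lowest located minimum, by 3.1 kcal/mol.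

Last, where does the step end up, with the sulfone on the right of the arrow? The step shows a reaction energy of 2.5 kcal/mol in electronic energy between the minima at the two ends of the path at B3LYP-D3(BJ)/def2-SVP in the gas phase. The step has a reaction energy of -10.3 kcal/mol in electronic energy between the minima at the two ends of the path at ωB97M-V/def2-TZVP//B3LYP-D3(BJ)/def2-SVP in the gas phase.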